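`CC[N:2](/[CH:3]=[N:4]/CC#N)[C:9](C)=O>>CC/[N:2]=[CH:3]/[N:4](CC#N)[C:9](C)=O`

`CC[N:2](/[CH:3]=[N:4]/C(F)(F)F)[C:9](C)=O>>CC/[N:2]=[CH:3]/[N:4](C(F)(F)F)[C:9](C)=O`

As drawn, from left to right, either reaction is a 1,3-shift of an acyl group between the two nitrogens of an amidine.

One change separates the two structures: the group on N4, cyanomethyl in the cyanomethyl member and trifluoromethyl in the trifluoromethyl member. Everything else in the drawings is shared, so I can describe both at once. Each reactant is built on a chain of three atoms, N2, C3 and N4. N2 carries an ethyl group and an acetyl group, whose carbonyl carbon is C9, and it is singly bonded to C3. C3 carries one hydrogen and is doubly bonded to N4. In both reactions the acetyl group changes nitrogens: C9-N2 breaks and C9-N4 forms. In the same step, N2-C3 rises to a double bond and C3-N4 drops to a single bond. The varied group sits directly on N4, an atom that gains a bond, the one to C9. In the cyanomethyl member, N4 is joined to a methylene carbon that bears the cyano group; in the trifluoromethyl member, it is joined to a carbon with three fluorines. In each product, N2 keeps its ethyl group and is doubly bonded to C3, while N4 is singly bonded to C3 and carries both the acetyl group and the varied group.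

A gap is called only where it is larger than 1.0 kcal/mol; the barriers are given in electronic energy, in the gas phase; the two barriers have the same kind of zero: the reactant at its lowest located minimum; the energies at both levels rest on the geometries optimised at B3LYP-D3(BJ)/def2-SVP.

At M06-2X/def2-TZVP the calculation gives 44.6 kcal/mol for the cyanomethyl member and 46.2 kcal/mol for the trifluoromethyl member; the gap is 1.6 kcal/mol, and the lower barrier is the cyanomethyl member's.

At ωB97M-V/def2-TZVP one finds a barrier of 42.7 kcal/mol for the cyanomethyl member and of 43.9 kcal/mol for the trifluoromethyl member, a gap of 1.2 kcal/mol with the cyanomethyl member as the lower.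

Going from M06-2X/def2-TZVP to ωB97M-V/def2-TZVP, the barrier of the cyanomethyl member moves by -1.9 kcal/mol, that of the trifluoromethyl member by -2.3 kcal/mol; the gap between the two, counted as the trifluoromethyl member's barrier less the cyanomethyl member's, changes from +1.6 kcal/mol to +1.2 kcal/mol, by 0.4 kcal/mol.

Across 73 counted pairs of 67 reactions in this class, a gap moves by 0.2 kcal/mol in the median where a barrier moves by 1.9 kcal/mol (sizes alone), and by 0.6 kcal/mol or less in eight pairs of ten; the order that is called at M06-2X/def2-TZVP, in 48 pairs, stands at ωB97M-V/def2-TZVP in 46, is turned round in none and is too close to call in 2; the count takes in this pair too.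

For a further pair of this class, the gap at ωB97M-V/def2-TZVP is usually found within 0.6 kcal/mol of the gap at M06-2X/def2-TZVP; a barrier by itself moves by 1.9 kcal/mol in the median, at least twice as far as a gap (0.2 kcal/mol); these numbers are on the change of level alone, not on how true either level is.

Here the gap moves by 0.4 kcal/mol, which is within the allowance of 0.6 kcal/mol; the cyanomethyl member has the lower barrier at M06-2X/def2-TZVP and at ωB97M-V/def2-TZVP alike: the order holds.

How often such an estimate holds was counted on some computed cases of the class; for further cases it may hold less often.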